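`COC(OC)[CH2:4][C:5](=O)[CH:7]=[N+:8]=[N-:6]`

Bonds to account for: C4-C7 forms, C4-C5 breaks and C7-N8 breaks, so one bond forms and two break. In the same step, C5-C7 rises to a double bond, and N8-N6, drawn double in the diazo group, ends as the triple bond of the nitrogen molecule. Put plainly, C4 trades C5 for C7 as its carbon partner, and C7 sheds its nitrogen pair.

The reactant, with labels: `COC(OC)[CH2:4][C:5](=O)[CH:7]=[N+:8]=[N-:6]`. Reading along the chain, there is an unlabelled acetal carbon carrying one hydrogen and two methoxy groups. Then comes the methylene carbon C4, then the carbonyl carbon C5 with its oxygen, then C7, which carries one hydrogen and the diazo group. Inside that group, N8 has the formal positive charge and the terminal N6 has the formal negative charge. The molecule is an open chain with no ring.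

Neighbours of the reacting atoms: C4 holds two hydrogens and the acetal carbon, C5 holds the carbonyl oxygen, and C7 holds its one hydrogen.

The products, with labels: `COC(OC)[CH2:4][CH:7]=[C:5]=O` and `[N:8]#[N:6]`. The first is a ketene. Its chain now runs from the acetal carbon to C4, then to C7, then to C5, and C5 ends the chain with its oxygen. C4 keeps its two hydrogens and stays attached to the acetal carbon, which keeps both methoxy groups. C7 keeps its hydrogen and now stands between C4 and C5. The carbonyl oxygen stays on C5. The second product is the nitrogen molecule, made of N8 and N6, and both products are drawn neutral.

A card of this reaction's class is counted over 56 reactions that we have computed ourselves, each with a path that joins its two ends; each is, as drawn, a Wolff rearrangement; all of them start from a diazoketone in which a primary carbon shifts (Wolff). The level is ωB97M-V/def2-TZVP//B3LYP-D3(BJ)/def2-SVP in the gas phase, the energies are electronic, and a barrier counts from the minimum at the reactant end of the path. The card's barriers have a median of 34.0 kcal/mol; eight of ten lie between 33.0 kcal/mol and 36.1 kcal/mol. Tried on its own members, each left out in turn, the median of the others misses the calculated barrier by 1.0 kcal/mol on the mean; 88% of these estimates lie within two kcal/mol. This reaction's own estimate, made without it, is 34.0 kcal/mol. The barrier from the calculation itself is 32.9 kcal/mol. This barrier lies at the lower edge of the span in which eight of ten of the card's barriers lie. The estimate came out 1.1 kcal/mol too high, a miss about as large as the card's mean error of 1.0 kcal/mol. At the saddle point, for C4-C7 eight of ten of the card's reactions have 2.20 Å to 2.24 Å, the card estimates 2.22 Å, and the calculation gives 2.21 Å; for C4-C5 eight of ten of the card's reactions have 1.59 Å to 1.64 Å, the card estimates 1.60 Å, and the calculation gives 1.59 Å; for C7-N8 eight of ten of the card's reactions have 2.11 Å to 2.23 Å, the card estimates 2.19 Å, and the calculation gives 2.21 Å. As judged by how far its bonds have changed, the saddle point is early.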